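`CC/[N:1]=[C:3](\C)[N:6](C1CC1)[C:8](C)=O>>CC[N:1](/[C:3](C)=[N:6]/C1CC1)[C:8](C)=O`

`CC/[N:1]=[C:3](\C)[N:6](c1ccoc1)[C:8](C)=O>>CC[N:1](/[C:3](C)=[N:6]/c1ccoc1)[C:8](C)=O`

Taken from left to right as drawn, the one reaction is a 1,3-shift of an acyl group between the two nitrogens of an amidine and so is the other.

The cyclopropyl member and the 3-furyl member share the same four atoms whose bonds change: N1, C3, N6 and the acetyl carbon C8. On the left-hand side of each reaction, N1 carries an ethyl group and is double-bonded to C3, and N6 carries the acetyl group through C8. On the right-hand side, the acetyl group stands on N1, beside the ethyl group. The right-hand side has the new bond C8-N1, and C8-N6 is gone. C3-N1 drops to a single bond, and N6-C3 rises to a double bond. The one group changed from one member to the other is the ring on N6: a three-membered carbon ring in the cyclopropyl member, a five-membered ring holding one oxygen in the 3-furyl member. On both sides of each reaction, a ring carbon is bonded directly to N6, which places the group on an atom whose bonds change. On the left-hand side, C3 and C8 are both neighbours of N6, with N1 one atom along from C3. On the right-hand side, C3 is the neighbour of N6, and N1 and C8 lie beyond it.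

Right-hand side less left-hand side, taken between the reactant and the product, each at its lowest located minimum: that is either member's reaction energy; neither kind of energy has structures of its own: structures and harmonic frequencies are those of B3LYP-D3(BJ)/def2-SVP; two reaction energies within 1.0 kcal/mol of each other are too close to call; otherwise the more negative one is named as the lower; only the kind of energy changes; level and medium stay B3LYP-D3(BJ)/def2-SVP and the gas phase; the zero-point-corrected energy of a molecule is its electronic energy together with what its harmonic vibrations hold at absolute zero.

In electronic energy, -3.9 kcal/mol is computed as the reaction energy of the cyclopropyl member, -5.7 kcal/mol as that of the 3-furyl member: the 3-furyl member is lower in reaction energy by 1.8 kcal/mol.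

The cyclopropyl member has a reaction energy of -3.2 kcal/mol in the zero-point-corrected energy, the 3-furyl member one of -4.8 kcal/mol; the 3-furyl member's reaction energy is the lower of the two, by 1.6 kcal/mol.

Subtracting the cyclopropyl member's reaction energy from the 3-furyl member's gives the energy of a formal exchange: the 3-furyl member's reaction forwards, the cyclopropyl member's backwards.

The step from electronic energy to the zero-point-corrected energy changes the reaction energy of the cyclopropyl member by +0.7 kcal/mol and that of the 3-furyl member by +0.9 kcal/mol; that takes the difference from -1.8 kcal/mol to -1.6 kcal/mol: a change of 0.2 kcal/mol.

Within the class (68 counted pairs from 62 reactions), this change of the kind of energy shifts a reaction energy by 0.4 kcal/mol and the difference within a pair by 0.3 kcal/mol, median sizes; in eight pairs out of ten the difference changes by at most 0.4 kcal/mol; of 41 pairs with a lower member in electronic energy, that member is still the lower in the zero-point-corrected energy in 37, the other one in none, and the call is too close in 4; that count includes this pair.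

If the pair is a new one of this class, carry the difference in electronic energy over unchanged; eight times out of ten the difference in the zero-point-corrected energy lies within 0.4 kcal/mol of that; the lower member stays the lower in 37 of 41 pairs that can be ranked; one reaction energy alone shifts by 0.4 kcal/mol in the median, more than the 0.3 kcal/mol of a difference but short of double; the counts compare one setting with the other and give no verdict on the harmonic treatment.

In this pair the difference changes by 0.2 kcal/mol, within the rule's 0.4 kcal/mol; the ranking is the same both times: the 3-furyl member lies lower in electronic energy and in the zero-point-corrected energy.

How often such an estimate holds was counted on some computed cases of the class; for further cases it may hold less often.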